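What can be trusted before any number appears? The step as drawn is `C[C:9]([CH3:4])=[C:5](C)[C:1](C(F)(F)F)=[O:3]>>C[C:9](=[CH2:4])/[C:5](C)=[C:1](/C(F)(F)F)[OH:3]`. On the left, C1 carries the trifluoromethyl group and a double bond to O3. Its neighbour C5 carries a methyl group and a double bond to C9. C9 carries two methyl groups, and one of these, C4, holds the H4 that moves. Read from the two structures, the H4-C4 bond breaks and the H4-O3 bond forms. C4-C9 rises to a double bond and C5-C1 rises to a double bond, while C9-C5 drops to a single bond and C1-O3 drops to a single bond. The step drawn here, read from left to right, is a [1,5] sigmatropic shift of hydrogen from a methyl group, cis to the carbonyl group, to the oxygen of an enone or enal, giving a dienol.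

Three things have to be known. How high is the barrier to this transfer, what is the energy between reactant and product, and how far do both numbers differ from level to level? The saddle point and the minima on both sides were optimised at B3LYP-D3(BJ)/def2-SVP in the gas phase, and every other level here is a single point on those geometries. For the energies, unless the sentence names something else, read every energy as electronic energy at B3LYP-D3(BJ)/def2-SVP in the gas phase and every barrier as measured from the reactant at its lowest located minimum.

The transfer of H4 from C4 to O3 meets a 26.1 kcal/mol barrier in electronic energy above the reactant at its lowest located minimum at B3LYP-D3(BJ)/def2-SVP in the gas phase. The step ends with a reaction energy that comes to 9.7 kcal/mol in electronic energy between the reactant and the product, each at its lowest located minimum at B3LYP-D3(BJ)/def2-SVP in the gas phase.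

What becomes of these two numbers when the basis set alone is exchanged? On those geometries the calculation has a 29.9 kcal/mol barrier in electronic energy above the reactant at its lowest located minimum at B3LYP-D3(BJ)/6-31G(d)//B3LYP-D3(BJ)/def2-SVP in the gas phase. The two minima are separated by a reaction energy that comes to 13.6 kcal/mol in electronic energy between the reactant and the product, each at its lowest located minimum at B3LYP-D3(BJ)/6-31G(d)//B3LYP-D3(BJ)/def2-SVP in the gas phase. From B3LYP-D3(BJ)/def2-SVP to B3LYP-D3(BJ)/6-31G(d)//B3LYP-D3(BJ)/def2-SVP the barrier, counted from the reactant at its lowest located minimum, rises by 3.8 kcal/mol; both barriers are in electronic energy in the gas phase.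

Now keep that basis set and exchange the functional, since one functional alone is a single witness. This second functional reports a 31.5 kcal/mol barrier in electronic energy above the reactant at its lowest located minimum at M06-2X/6-31G(d)//B3LYP-D3(BJ)/def2-SVP in the gas phase. For the two ends of the step it reports a reaction energy that comes to 11.4 kcal/mol in electronic energy between the reactant and the product, each at its lowest located minimum at M06-2X/6-31G(d)//B3LYP-D3(BJ)/def2-SVP in the gas phase. From B3LYP-D3(BJ)/def2-SVP to M06-2X/6-31G(d)//B3LYP-D3(BJ)/def2-SVP the barrier, counted from the reactant at its lowest located minimum, rises by 5.4 kcal/mol; both barriers are in electronic energy in the gas phase.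

A third functional can be questioned on the basis set of the geometries. It brings a 24.4 kcal/mol barrier in electronic energy above the reactant at its lowest located minimum at PBE0-D3(BJ)/def2-SVP//B3LYP-D3(BJ)/def2-SVP in the gas phase. Beside that stands a reaction energy that comes to 9.0 kcal/mol in electronic energy between the reactant and the product, each at its lowest located minimum at PBE0-D3(BJ)/def2-SVP//B3LYP-D3(BJ)/def2-SVP in the gas phase. From B3LYP-D3(BJ)/def2-SVP to PBE0-D3(BJ)/def2-SVP//B3LYP-D3(BJ)/def2-SVP the barrier, counted from the reactant at its lowest located minimum, falls by 1.7 kcal/mol; both barriers are in electronic energy in the gas phase.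

What happens if this third functional receives another basis set? The answer is a 25.1 kcal/mol barrier in electronic energy above the reactant at its lowest located minimum at PBE0-D3(BJ)/def2-TZVP//B3LYP-D3(BJ)/def2-SVP in the gas phase. The product end comes with a reaction energy that comes to 7.9 kcal/mol in electronic energy between the reactant and the product, each at its lowest located minimum at PBE0-D3(BJ)/def2-TZVP//B3LYP-D3(BJ)/def2-SVP in the gas phase. From B3LYP-D3(BJ)/def2-SVP to PBE0-D3(BJ)/def2-TZVP//B3LYP-D3(BJ)/def2-SVP the barrier, counted from the reactant at its lowest located minimum, moves by 1.0 kcal/mol: the two values count as about the same; both barriers are in electronic energy in the gas phase.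

One witness remains, a fourth functional on that same basis set. On the same geometries it has a 29.2 kcal/mol barrier in electronic energy above the reactant at its lowest located minimum at ωB97M-V/def2-TZVP//B3LYP-D3(BJ)/def2-SVP in the gas phase. The two minima stand apart by a reaction energy that comes to 8.1 kcal/mol in electronic energy between the reactant and the product, each at its lowest located minimum at ωB97M-V/def2-TZVP//B3LYP-D3(BJ)/def2-SVP in the gas phase. From B3LYP-D3(BJ)/def2-SVP to ωB97M-V/def2-TZVP//B3LYP-D3(BJ)/def2-SVP the barrier, counted from the reactant at its lowest located minimum, rises by 3.1 kcal/mol; both barriers are in electronic energy in the gas phase.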